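Question: how far along its path does the saddle point of this step lie, and where does that place the step among the steps of its class?

In `[CH:7]#[N+:4][CH2-:8].C[C:3]#[C:6]c1cc(F)cc(F)c1>>C[C:3]1=[C:6](c2cc(F)cc(F)c2)[CH2:8][N:4]=[CH:7]1`, the reacting atoms carry these groups: C3 bears a methyl group, C6 bears a phenyl ring with two fluorine atoms, each meta to the ring carbon joined to C6, C7 bears one hydrogen and C8 bears two. As drawn, from left to right, this step is a 1,3-dipolar cycloaddition of a nitrile ylide to an alkyne.

The nitrile ylide `[CH:7]#[N+:4][CH2-:8]` is a chain of three heavy atoms, C7, N4 and C8. C7 is a terminal carbon, drawn with a triple bond to N4. N4 carries the formal positive charge and has the two carbons as its only neighbours. C8 is a methylene end and carries the formal negative charge. The alkyne `C[C:3]#[C:6]c1cc(F)cc(F)c1` has two different groups on its triple-bonded carbons: the methyl group on C3 and the difluorophenyl group on C6. Each reacting atom of the alkyne thus carries one carbon substituent, and each reacting atom of the ylide carries hydrogen alone. Both fluorine atoms stand on the phenyl ring, and neither stands on a reacting atom.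

Two bonds form in this step, C7-C3 and C8-C6. The hydrogen-bearing carbon C7 ends up joined to the methyl-bearing carbon C3, and the methylene carbon C8 ends up joined to the aryl-bearing carbon C6. No bond breaks as drawn. The product `C[C:3]1=[C:6](c2cc(F)cc(F)c2)[CH2:8][N:4]=[CH:7]1` holds a five-membered ring, which runs C3, C6, C8, N4, C7 and back to C3. C3-C6 is drawn as a triple bond in the alkyne and as a double bond in the product. C8 remains a methylene, now placed between C6 and N4. C7 keeps its hydrogen, is drawn with a double bond to N4, and has C3 as its other neighbour. In the ring, the methyl group therefore stands on the atom next to C7, and the difluorophenyl group on the atom next to C8. The formal charges on N4 and C8 are gone in the product, which is drawn neutral.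

At B3LYP-D3(BJ)/def2-SVP in the gas phase: electronic energies, counted from the complex of the two partners; a bond's progress is the share made of its change in Wiberg bond order between the path's two ends. This step's barrier is 12.1 kcal/mol and its reaction energy -85.0 kcal/mol. At the saddle point C7-C3 measures 2.33 Å (bond order 0.25) and C8-C6 measures 2.55 Å (bond order 0.17). On the mean the two forming bonds have come 20% of their way at the saddle point; the 207 steps of its class computed alike show a median of 19%, eight of ten between 16% and 20%: this step lies at the upper edge of that span, within a point of its end. These steps split at their median reaction energy, -86.8 kcal/mol: the more downhill half has its saddle points at a median of 18%, the other half at 19%: within a point of each other: in this class the two halves do not part; this step is of the less downhill half. Over 167 classes computed alike the classes' saddle points lie at a median of 26% in the most downhill third of the classes, by their median reaction energies (-107.9 kcal/mol to -35.0 kcal/mol), of 39% in the middle third and of 51% in the third at the uphill end (-7.8 kcal/mol to +38.4 kcal/mol); this step's class, at -86.8 kcal/mol, stands in the first third; for related steps textbooks know this direction, the more downhill the earlier the saddle point, as the Hammond postulate. Within 3 points of the median of this step's class: there lie eight of ten or more of its steps, and so much a next step of the class has to allow for.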